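`Fc1ccc([C:3]#[N+:9][CH2-:4])cc1.FC(F)C[C:7]#[CH:2]>>Fc1ccc([C:3]2=[N:9][CH2:4][C:7](CC(F)F)=[CH:2]2)cc1`

`Fc1ccc([C:3]#[N+:9][CH2-:4])cc1.CCOC[C:7]#[CH:2]>>CCOC[C:7]1=[CH:2][C:3](c2ccc(F)cc2)=[N:9][CH2:4]1`

As drawn, from left to right, either reaction is a 1,3-dipolar cycloaddition of a nitrile ylide to an alkyne.

In the difluoromethyl member and the ethoxy member alike, the nitrile ylide is the same molecule: a chain of C3, N9 and C4, drawn with a triple bond from C3 to N9, a positive charge on N9 and a negative charge on the methylene carbon C4. C3 carries a phenyl ring with a fluorine atom para to the point of attachment. The alkyne in each member is terminal: C2 bears a hydrogen atom, and C7 bears a methylene carbon. Two bonds form, C3-C2 and C4-C7, and no bond breaks as drawn. The triple bond C2-C7 of the alkyne is a double bond in the product. The one group that is changed stands on the methylene carbon attached to C7: a difluoromethyl group in the difluoromethyl member, and an ethoxy group, bound through its oxygen atom, in the ethoxy member. This group therefore sits on neither reacting carbon. Its methylene carbon lies between it and C7, an atom that gains a bond. Each product contains a five-membered ring of C3, N9, C4, C7 and C2, with one double bond from C3 to N9 and another from C2 to C7. C4 is a ring methylene carbon, the fluorinated phenyl ring stays on C3, and the side chain stays on C7.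

Each structure is optimised at B3LYP-D3(BJ)/def2-SVP, and the harmonic frequencies are computed on it at the same level; the numbers compared are barriers at B3LYP-D3(BJ)/def2-SVP in the gas phase; for either member a barrier is the height above the separated molecules; two barriers that lie 1.0 kcal/mol or less apart count as too close to call; the zero-point-corrected energy is the electronic energy plus the zero-point energy of the harmonic vibrations. In electronic energy one finds a barrier of 5.5 kcal/mol for the difluoromethyl member and of 4.4 kcal/mol for the ethoxy member, a gap of 1.1 kcal/mol with the ethoxy member as the lower. In the zero-point-corrected energy the barrier is 6.1 kcal/mol for the difluoromethyl member and 5.0 kcal/mol for the ethoxy member; the gap is 1.1 kcal/mol, and the lower barrier is the ethoxy member's. The change from electronic energy to the zero-point-corrected energy moves the difluoromethyl member's barrier by +0.6 kcal/mol and the ethoxy member's by +0.6 kcal/mol; the gap, the ethoxy member's barrier less the difluoromethyl member's, stays at -1.1 kcal/mol: no move, to the tenth. Over 136 counted pairs, made of 153 reactions of this class, the sizes of the moves have these medians: 0.9 kcal/mol for a barrier, 0.2 kcal/mol for a gap; for eight of ten gaps the move is 0.4 kcal/mol or less; 99 of the pairs have a gap that is called in electronic energy: in the zero-point-corrected energy the order is kept in 94 of these, turned round in none and too close to call in 5; this pair is one of those counted. Where a further pair of the class comes in, the gap in the zero-point-corrected energy is usually found within 0.4 kcal/mol of the gap in electronic energy; a barrier by itself moves by 0.9 kcal/mol in the median, at least twice as far as a gap (0.2 kcal/mol); how true the harmonic treatment is lies outside these numbers. The gap of this pair moves by 0.0 kcal/mol, which lies within the 0.4 kcal/mol of eight in ten; the ethoxy member has the lower barrier in electronic energy and in the zero-point-corrected energy alike: the order holds.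

How often such an estimate holds was counted on some computed cases of the class; for further cases it may hold less often.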